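A: Start with what the forecaster could see. It had the reactant `[H]/N=[C:1](/[NH:7]C)[N:4](C)[C:9]#N`, the two products `CN=C=N` and `CNC#N`, the list of bonds that change, and the method. It had no number of the calculation.

B: Then read me the structures.

A: C1 carries three nitrogens: an imine nitrogen, N7 with a hydrogen and a methyl group, and N4 with a methyl group and the cyano carbon C9. In the products C9 sits on N7. So N7-C9 forms, N4-C9 breaks and N7-C1 breaks. N4-C1 rises to a double bond in the fragment that keeps C1.

B: And the reacting atoms?

A: N7, C1, N4 and C9 close a ring of four atoms at the transition state.

B: What did the forecaster make of that for the barrier?

A: The forecaster reasoned that a four-centre shift gives poor orbital overlap. It reasoned that the delocalisation of the reactant would have to be disrupted, so the climb should be costly. The forecaster thought that an electrophilic, slim, linear cyano group would ease the ring somewhat. It reasoned that two stable products should temper the climb as well.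

B: And the geometry?

A: The forecaster pictured the transfer of the cyano group as the leading event, with N4-C9 expected to be clearly stretched. It reasoned that N7-C1 should trail, since C1 would take on cumulene character only as N4 is released. That bond was expected to be elongated but still intact. With making and breaking thought to be at like stages, the forecaster concluded that the saddle point would be central.

B: Now the calculation. Where do the three bonds stand?

A: The saddle point found by the calculation has N7-C9 at 1.45 Å and N4-C9 at 2.02 Å and N7-C1 at 1.55 Å at the transition state. For reference, the path starts with N4-C9 at 1.34 Å at the reactant end of the path and N7-C1 at 1.38 Å.

B: What does the imaginary mode move?

A: The calculation gives a single imaginary frequency of 153i cm-1, and N4-C9 makes up 93% of the stretching of the three forming and breaking bonds in the imaginary mode.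

B: Lengths are one yardstick. How far has each bond changed?

A: A convention before that: by bond order is meant the Wiberg bond order in the IAO basis, by charge the IAO charge, at B3LYP-D3(BJ)/def2-SVP. By the calculation, N7-C9 stands at 74% of its change in bond order at the transition state, and N4-C9 stands at 75% of its change in bond order. For the bond to C1, N7-C1 stands at 34% of its change in bond order.

B: And averaged over the three?

A: According to the calculation, the three forming and breaking bonds have made 61% of their change in bond order on average.

B: Do the charges move?

A: The calculation puts a charge of -0.19 e on N4 at the reactant end of the path and a charge of -0.35 e on N7. At the saddle point it finds a charge of -0.38 e on N4 at the transition state and a charge of -0.09 e on N7.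

B: Then the energy. On what footing?

A: For the energies, the level is M06-2X/def2-TZVP//B3LYP-D3(BJ)/def2-SVP in the gas phase and the energies are given in electronic energy, unless something else is named; a barrier is counted from the minimum at the reactant end of the path. The calculation gives a barrier of 55.7 kcal/mol in electronic energy above the minimum at the reactant end of the path at M06-2X/def2-TZVP//B3LYP-D3(BJ)/def2-SVP in the gas phase.

B: And the two ends of the path?

A: Between them the calculation gives a reaction energy of 13.0 kcal/mol in electronic energy between the minima at the two ends of the path at M06-2X/def2-TZVP//B3LYP-D3(BJ)/def2-SVP in the gas phase.

B: Go through the verdicts, item by item. The breaking bond to the cyano carbon?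

A: On that length: the blind forecast of 1.90 Å for N4-C9 at the transition state came out 0.12 Å too short, which counts as a hit.

B: The bond from N7 to C1?

A: On that length: the forecast of 1.65 Å for N7-C1 came out 0.10 Å too long, which counts as a hit.

B: The place of the saddle point on the path?

A: On the position: the blind forecast that the transition state would be central does not hold: the saddle point is late.

B: And the barrier?

A: On the height: the blind forecast of 40.0 kcal/mol for the barrier in electronic energy above the minimum at the reactant end of the path at M06-2X/def2-TZVP//B3LYP-D3(BJ)/def2-SVP in the gas phase came out 15.7 kcal/mol too low.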